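`C[CH2:1][CH:4](C)[NH:3][NH:8]N`

I begin with the ring. Five atoms carry the change: C1, C4, N3, N8 and H8. I read them off `C[CH2:1][CH:4](C)[NH:3][NH:8]N`. C1 is the methylene carbon of the ethyl group. It is bonded to C4. C4 also holds a methyl group and N3. N3 is bonded to N8. N8 holds H8 and a terminal amino group. So H8 and C1 are the two open ends of a chain of five atoms.

Now the products, `C[CH-:4]/[NH+:3]=[N:8]/N` and `C[CH3:1]`. Ethane has to leave. For that, C4-C1 breaks. N8-H8 breaks as well. C1-H8 forms. One bond forms and two break. I commit to that list.

What remains is drawn with a negative carbon C4, a positive N3 and a double bond from N3 to N8. In the reactant N3-N8 is drawn single, so N3-N8 rises to a double bond. C4-N3 is drawn single on both sides. I leave that one to its bond order.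

My questions are these. How long are the three forming and breaking bonds at the saddle point? Has the carbon-carbon cleavage or the hydrogen transfer come further there? Where does C1 stand in charge while it is held by neither neighbour properly? And how high is the climb?

The RGD1 data set gives the saddle point and the energies: electronic energies at B3LYP-D3/TZVP in the gas phase, each side as the set optimised it, each molecule on its own. Ours, on the set's geometries, are the bond orders (Wiberg, IAO basis) and the IAO charges, at B3LYP-D3(BJ)/def2-SVP. The set assigned the saddle point to this reaction with a trained classifier, and it reports no path followed from it at a DFT level.

Lengths come next. The optimised saddle point has 1.52 Å for C1-H8 and 2.49 Å for C4-C1 and 1.21 Å for N8-H8 at the transition state. Now the shares of change. For the carbon-carbon bond, C4-C1 has made 64% of its change in bond order. For the new bond to hydrogen, C1-H8 has made 37% of its change in bond order. On these two, C4-C1 is further along than C1-H8 at the transition state. On the two breaking bonds, the bond order of C4-C1 at the transition state, 0.35, is smaller than that of N8-H8, 0.57.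

Next the backbone that stays. I find a C4-N3 bond order of 1.37 at the transition state and an N3-N8 bond order of 1.06.

Where does the saddle point lie between the two sides? Over the three bonds, the three forming and breaking bonds have made 46% of their change in bond order on average, and the transition state is central.

Now the energies. The calculation gives a barrier of 67.8 kcal/mol above the reactant. Between the two sides it finds a reaction energy of 22.9 kcal/mol. For the way back there is a 44.8 kcal/mol reverse barrier above the separate products.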